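At the reactant end of the path, before any bond has started to change, there are two separate molecules, and the reaction as drawn runs `C[Si](C)(C)[CH:2]=[N+:9]=[N-:3].COC[CH:5]=[CH2:6]>>COC[C@@H:5]1[C@H:2]([Si](C)(C)C)[N:9]=[N:3][CH2:6]1`. The step drawn here, read from left to right, is a 1,3-dipolar cycloaddition of a diazo compound to an alkene.

The diazo compound is `C[Si](C)(C)[CH:2]=[N+:9]=[N-:3]`, trimethylsilyldiazomethane. Its carbon C2 carries one hydrogen and a trimethylsilyl group, with the silicon bonded directly to C2, and a double bond joins C2 to N9. A second double bond joins N9 to the terminal nitrogen N3. As drawn, N9 bears the formal positive charge and N3 the formal negative charge, and N3 has no substituent. The alkene is `COC[CH:5]=[CH2:6]`, methyl allyl ether. Its double bond C5-C6 has a methylene end at C6, with two hydrogens and no other group. C5 carries one hydrogen and a methoxymethyl group: a methylene carbon stands directly on C5, and the ether oxygen stands on that methylene carbon.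

Two new bonds join these molecules. The new bond C2-C5 links the carbon bearing silicon to the alkene carbon bearing the methoxymethyl group. The new bond N3-C6 links the terminal nitrogen to the methylene end. C2-N9 drops to a single bond, and C5-C6 drops to a single bond. N9 and N3 are drawn with a double bond on each side of the arrow, and the product has no formal charges. No bond between the labelled atoms breaks, and no hydrogen changes its place.

The product `COC[C@@H:5]1[C@H:2]([Si](C)(C)C)[N:9]=[N:3][CH2:6]1` is a ring of five atoms, running C2, N9, N3, C6, C5 and back to C2. The trimethylsilyl group stands on C2 and the methoxymethyl group on C5, and these two carbons are neighbours in the ring. C6 is a ring methylene between C5 and N3. C2 and C5 are both drawn as stereocentres, each with one hydrogen.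

The drawn structures establish the connectivity at the two ends; they leave open how far each bond has come at any point between them. At the saddle point the reacting atoms C2, N9, N3, C6 and C5 form a ring of five atoms.

A bond's progress is the share made of its change in Wiberg bond order from end to end of the path; the energies, electronic, in the gas phase, at B3LYP-D3(BJ)/def2-SVP, count from the complex of the two partners. 20.2 kcal/mol up to the saddle point, -22.1 kcal/mol from end to end of the path. The saddle point in numbers: C2-C5 2.24 Å (bond order 0.38) and N3-C6 2.18 Å (bond order 0.36). The 657 steps of its class, computed alike, have a median of 34% for how far the two forming bonds have come at the saddle point, and eight of ten lie between 27% and 39%; here it is 37% on the mean: this step lies inside that span. Cut in two at their median reaction energy, -23.3 kcal/mol, these steps part so: the more downhill half has its saddle points at a median of 32%, the other half at 37%: in this class the bonds have come less far at the saddle points of the more downhill steps; this step is of the less downhill half. Three classes computed alike, in the order of their median reaction energies, each with that median and with the median of how far the bonds have come at its saddle points: 158 steps of the kind a 1,3-dipolar cycloaddition of an azimine to an alkyne: -51.5 kcal/mol, 30%; this step's own class, 657 steps: -23.3 kcal/mol, 34%; 509 steps of the kind a Cope rearrangement: -2.0 kcal/mol, 49%. On a next step of this step's class allow for 7 points to either side of the class's median: eight of ten or more of its steps lie within that; less far the more downhill that next step is. At the more reliable ωB97M-V/def2-TZVP the median reaction energy for this step's class would be about -31 kcal/mol in place of -23.3 kcal/mol.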